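How far, and which way, is the barrier of the step below corrected between two kinds of energy, and what margin goes with a further step of its class? The bonds change in a ring of six reacting atoms at the saddle point of the reaction `C1CC1/[CH:6]=[CH:3]/[CH:5]=[CH2:8].C[N:1]=[O:7]>>C[N:1]1[C@H:6](C2CC2)[CH:3]=[CH:5][CH2:8][O:7]1`, running N1, C6, C3, C5, C8, O7. As drawn, from left to right, this step is a hetero-Diels-Alder reaction of a diene with a heterodienophile. The diene `C1CC1/[CH:6]=[CH:3]/[CH:5]=[CH2:8]` is an open chain of four carbons with double bonds C6-C3 and C5-C8; C6 bears a cyclopropyl group and one hydrogen, and C8 is a methylene end. The heterodienophile `C[N:1]=[O:7]` has a double bond N1-O7, and N1 bears a methyl group. That methyl group is the reference group of the transition state, which is exo. Two bonds form, C6-N1 and C8-O7. C6-C3 drops to a single bond, C5-C8 drops to a single bond, N1-O7 drops to a single bond, and C3-C5 rises to a double bond. In the product `C[N:1]1[C@H:6](C2CC2)[CH:3]=[CH:5][CH2:8][O:7]1`, the new ring carries the cyclopropyl group and one hydrogen on the stereocentre C6, the methyl group on N1, and two hydrogens on C8. B3LYP-D3(BJ)/def2-SVP, gas phase, for energies, geometries and harmonic frequencies alike; in this class two molecules meet at the saddle point, and both barriers count from the separated molecules. At absolute zero the vibrations still hold energy, the zero-point energy; its change up to the saddle point corrects the electronic barrier. This step's barrier: 12.6 kcal/mol in electronic energy, 14.8 kcal/mol with zero-point energy; the correction is +2.2 kcal/mol. The class is counted over 630 steps: their median correction is +2.0 kcal/mol, and four in five of them fall between +1.4 kcal/mol and +2.5 kcal/mol; the step told here lies inside that range. On a further step of the class add 2.0 kcal/mol to the electronic barrier and keep a margin of 0.6 kcal/mol: that held in at least four of five counted steps. For this step the sum is 14.6 kcal/mol, the computed barrier 14.8 kcal/mol: a gap of 0.2 kcal/mol, inside the margin. This step's electronic barrier is better taken from ωB97M-V/def2-TZVP, which on the same geometries gives 22.2 kcal/mol.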